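`N[C:6]([C:1](=[O:8])[OH:4])=[C:3](O)O`

Four atoms carry the whole event at the saddle point: C1, C6, C3 and O4 form the ring in which the bonds change. Start from the reactant `N[C:6]([C:1](=[O:8])[OH:4])=[C:3](O)O`. C6 bears the amino group and stands between two carbons: the acid carbon C1, which holds the carbonyl oxygen O8 and the hydroxyl oxygen O4, and C3, which holds two hydroxyl groups. In the product `N[C:6](=[C:1]=[O:8])[C:3](O)(O)[OH:4]` the hydroxyl group of O4 has moved across. C3-O4 forms, C1-O4 breaks. C3-C6 drops to a single bond and C1-C6 rises to a double bond, so C1 ends with two double bonds, to C6 and to O8, while C3 ends with three hydroxyl groups.

What has to be known before any height is quoted? The convention, and where the structures come from. The saddle point and the minima on both sides were optimised at B3LYP-D3(BJ)/def2-SVP; the other two levels are single points on those structures. For the energies, what follows is electronic energy at B3LYP-D3(BJ)/def2-SVP in the gas phase wherever nothing else is named, with each barrier counted from the minimum at the reactant end of the path.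

How much does the barrier of this hydroxyl shift depend on the level that is named with it? Take the dispersion term as the opening test: at B3LYP-D3(BJ)/def2-SVP, in electronic energy, the D3(BJ) dispersion term moves the barrier, counted from the minimum at the reactant end of the path, by 0.0 kcal/mol, which counts as about the same. What happens on going to the third level? The calculation gives a definite shift: in electronic energy in the gas phase, the change from B3LYP-D3(BJ)/def2-SVP to ωB97M-V/def2-TZVP//B3LYP-D3(BJ)/def2-SVP lowers the barrier, counted from the minimum at the reactant end of the path, by 2.5 kcal/mol.

Now the heights themselves, level by level. According to the calculation, the barrier in electronic energy above the minimum at the reactant end of the path in the gas phase, always with the saddle point and the minima on both sides as optimised at B3LYP-D3(BJ)/def2-SVP, comes to 57.0 kcal/mol at B3LYP-D3(BJ)/def2-SVP, 57.0 kcal/mol at B3LYP/def2-SVP and 54.6 kcal/mol at ωB97M-V/def2-TZVP.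

And where does the product stand against the reactant? At the level of the optimisation the calculation gives a reaction energy in electronic energy between the minima at the two ends of the path at B3LYP-D3(BJ)/def2-SVP in the gas phase that comes to 33.8 kcal/mol. With the dispersion term left out it gives a reaction energy in electronic energy between the minima at the two ends of the path at B3LYP/def2-SVP//B3LYP-D3(BJ)/def2-SVP in the gas phase that comes to 33.9 kcal/mol. The third level yields a reaction energy in electronic energy between the minima at the two ends of the path at ωB97M-V/def2-TZVP//B3LYP-D3(BJ)/def2-SVP in the gas phase that comes to 29.9 kcal/mol.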